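Start with the groups on the ring, and read them off the left side of this reaction: `CO[C@@H:4]1[C:8](=O)[CH:5]=[C:7]1O[Si](C)(C)C>>CO/[CH:4]=[C:7](\O[Si](C)(C)C)[CH:5]=[C:8]=O`. As drawn, from left to right, this step is an electrocyclic ring opening of a cyclobutenone to a vinylketene.

What do you see at C4? It is a ring carbon with four single bonds, a stereocentre, and it bears one hydrogen and a methoxy group. Its two ring neighbours are C8 and C7. And C8? That is the carbonyl carbon, with C5 as its other ring neighbour. C5 carries one hydrogen and a double bond to C7, and C7 bears the oxygen of a trimethylsilyl ether. So C4, C8, C5 and C7 make up a four-membered ring, and C4 stands between the carbonyl carbon and the silyl ether carbon.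

Which bonds change? One bond breaks, C8-C4, and it opens the ring between the carbonyl carbon and the methoxy-bearing carbon. No bond forms between atoms that were apart, and no bond to the methoxy or silyl ether oxygen changes. The remaining changes lie along the carbon framework: C5-C7 drops to a single bond, C7-C4 rises to a double bond, and C8-C5 rises to a double bond.

What is new in the product? It is an open chain, and the stereocentre at C4 is gone. C4 is now an alkene carbon that bears its methoxy group and its hydrogen, and C7 holds the silyl ether oxygen on that new double bond. C8 now bears two double bonds, one to C5 and one to its oxygen.

Counted from the reactant at its lowest located minimum: electronic energies, gas phase, geometries from B3LYP-D3(BJ)/def2-SVP throughout. This step's barrier reads 24.1 kcal/mol at B3LYP-D3(BJ)/def2-SVP and 21.9 kcal/mol at B3LYP-D3(BJ)/def2-TZVP, a move by -2.2 kcal/mol. Among the 578 steps of its class computed alike the median move is -1.3 kcal/mol; between -2.1 kcal/mol and -0.7 kcal/mol lie eight of ten: this step lies under the lower end of that span. The barrier at B3LYP-D3(BJ)/def2-SVP with the class's median added came within 0.8 kcal/mol of the barrier at B3LYP-D3(BJ)/def2-TZVP in eight of ten or more of these steps: allow for as much on a next step of the class. For this step the sum is 22.8 kcal/mol and the barrier at B3LYP-D3(BJ)/def2-TZVP 21.9 kcal/mol: 0.9 kcal/mol apart, outside the allowance.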